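What happens to the bonds in `[H]/[N:7]=[CH:9]/[CH:8]=[CH:1]\C.[CH4:3]>>C[CH:1](/[CH:8]=[CH:9]\[NH2:7])[CH3:3]`, and how high is the barrier of this step?

Two bonds have to be made, C1-C3 and N7-H3, and one has to be broken, C3-H3. In this step, as in every member of its class, a carbon-carbon bond forms, a hydrogen-nitrogen bond forms, a carbon-hydrogen bond breaks, a carbon-carbon single bond becomes a double bond, a carbon-carbon double bond becomes a single bond and a carbon-nitrogen double bond becomes a single bond; the members are steps that start from two molecules, all from a public data set and recomputed here. Membership goes by the changing bonds and by which of them share an atom, not by what else the molecules bear; the largest member has 9 non-hydrogen atoms.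

Let us look at the two molecules. One partner is an unsaturated imine, a chain of four heavy atoms running N7, C9, C8, C1. It has a double bond between N7 and C9, a single bond between C9 and C8, and a double bond between C8 and C1. N7, C9 and C8 carry one hydrogen each, and C1 carries one hydrogen and a methyl group. The other partner is methane, whose carbon C3 bears H3 and three other hydrogens. H3 goes to the nitrogen end of the chain and C3 goes to the carbon end. Along the chain, N7-C9 drops to a single bond, C8-C9 rises to a double bond and C1-C8 drops to a single bond. At the saddle point the reacting atoms form a ring of six atoms: C1, C8, C9, N7, H3 and C3. In the product, C9 bears an amino group, with two hydrogens now on N7, and C1 bears two methyl groups, a hydrogen and C8.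

Barriers from the separated molecules, in electronic energy, in the gas phase, on geometries optimised at B3LYP-D3(BJ)/def2-SVP. From B3LYP-D3(BJ)/def2-SVP to ωB97M-V/def2-TZVP this step's barrier goes from 48.2 kcal/mol to 54.8 kcal/mol: by +6.6 kcal/mol. The 51 steps of its class computed alike show +7.4 kcal/mol in the median for that change, eight of ten between +6.2 kcal/mol and +9.9 kcal/mol: this step lies inside that span. An estimate for a next step of the class computed alike: its barrier at B3LYP-D3(BJ)/def2-SVP and the class's median on top, 2.5 kcal/mol either way, for the barrier at ωB97M-V/def2-TZVP; eight of ten or more of the counted steps bear that out. With nothing added this step's barriers at B3LYP-D3(BJ)/def2-SVP and at ωB97M-V/def2-TZVP lie 6.6 kcal/mol apart; once the median is added the distance is 0.8 kcal/mol (the sum: 55.6 kcal/mol): within the allowance. This step is one of the 51 steps counted.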